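`C=C[C:4]#[N+:2][O-:7].O=C/[CH:8]=[CH:6]/c1ccco1`

Let us draw the ring on the board before anything else. The reacting atoms are C4, N2 and O7 of one molecule and C8 and C6 of the other, and at the transition state they form a ring of five atoms. The three-atom piece comes from `C=C[C:4]#[N+:2][O-:7]`, where C4 carries a vinyl group, N2 has the formal positive charge and O7 the formal negative one. The two-atom piece comes from `O=C/[CH:8]=[CH:6]/c1ccco1`, where C8 bears the aldehyde group and C6 bears the furyl ring. In the product `C=C[C:4]1=[N:2][O:7][C@H:6](c2ccco2)[C@H:8]1C=O` the five atoms are a closed ring.

Now we go round the ring and mark what each bond does. C4-C8 forms. O7-C6 forms as well. The triple bond C4-N2 drops to a double bond, and the double bond C8-C6 drops to a single bond. That is what the drawings tell us, and they tell us nothing about timing.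

So we write our questions beside the ring. Where along the path does the energy reach its top, and how high is that top? How long are the two new bonds on the way up, and how long are they near the product end? Do the two new bonds change together or one after the other?

Two conventions before any number goes on the board. On the energies, energies are given in electronic energy at B3LYP-D3(BJ)/def2-SVP in the gas phase, unless something else is named, and a barrier is counted from the complex of the two partners. On the bonds, the bond orders are of Wiberg's kind, in the IAO basis.

We start on the reactant side and look at the two gaps across the ring, from C4 to C8 and from O7 to C6. In the calculation, 26% into the stretch of the path in which the bonds change, the electronic energy at B3LYP-D3(BJ)/def2-SVP in the gas phase stands at 14.3 kcal/mol above the complex of the two partners; C4-C8 is 2.25 Å long (bond order 0.20), O7-C6 is 2.42 Å long (0.14).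

Next we ask where the top is. The computed path has its summit where the transition state lies at 35% of the stretch of the path in which the bonds change. For the height we find a 15.3 kcal/mol barrier in electronic energy above the complex of the two partners at B3LYP-D3(BJ)/def2-SVP in the gas phase. Single points on the same geometries give a 17.2 kcal/mol barrier in electronic energy above the complex of the two partners at ωB97M-V/def2-TZVP//B3LYP-D3(BJ)/def2-SVP in the gas phase.

The timing question is still open on the board. As for the sequence, along the path C4-C8 changes before O7-C6.

What remains is the product end. There we look again at the same two contacts, now the carbon-carbon and the carbon-oxygen link of the closed ring, and at where the energy stands relative to our zero. On the computed path, 96% into the stretch of the path in which the bonds change, the electronic energy at B3LYP-D3(BJ)/def2-SVP in the gas phase stands at 14.4 kcal/mol below the complex of the two partners; C4-C8 is 1.55 Å long (bond order 0.93), O7-C6 is 1.64 Å long (0.78).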